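`CC(=O)[CH:2]=[N+:6]=[N-:8].CC(C)[C:7]#[CH:1]>>CC(=O)[C@H:2]1[N:6]=[N:8][C:7](C(C)C)=[CH:1]1`

`CC(=O)[CH:2]=[N+:6]=[N-:8].COC[C:7]#[CH:1]>>COC[C:7]1=[CH:1][C@H:2](C(C)=O)[N:6]=[N:8]1`

Each of the two reactions drawn here, read from left to right, is a 1,3-dipolar cycloaddition of a diazo compound to an alkyne.

The single change between the two drawings is the group on C7 of the alkyne: the isopropyl member carries an isopropyl group there, joined through its central carbon, and the methoxymethyl member carries a methoxymethyl group, whose oxygen stands one carbon away from C7. The other end of the alkyne, C1, bears a hydrogen in both. The diazo partner is one and the same molecule in the two reactions: C2 bears an acetyl group and a hydrogen and is joined to N6, which is joined to the terminal N8, with a formal positive charge on N6 and a formal negative charge on N8. Two bonds form in each reaction, C2-C1 and N8-C7, and none of the drawn bonds breaks. C2-N6 drops to a single bond, and the triple bond C1-C7 drops to a double bond. The changed group therefore sits directly on an atom that gains a bond. Each product is a five-membered ring of C2, N6, N8, C7 and C1, with a nitrogen-nitrogen double bond and the acetyl group on the saturated ring carbon C2.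

The two barriers have the same kind of zero: the separated molecules; every barrier below is an electronic energy in the gas phase; at 1.0 kcal/mol or less a gap counts as too close to call; no structure is optimised anew for either level: the geometries are those of B3LYP-D3(BJ)/def2-SVP.

At B3LYP-D3(BJ)/def2-SVP the barrier is 14.4 kcal/mol for the isopropyl member and 13.0 kcal/mol for the methoxymethyl member; the gap is 1.4 kcal/mol, and the lower barrier is the methoxymethyl member's.

For the isopropyl member the barrier at B3LYP-D3(BJ)/def2-TZVP is 17.2 kcal/mol, for the methoxymethyl member it is 15.7 kcal/mol; the methoxymethyl member's is the lower by 1.5 kcal/mol.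

With the change of level the isopropyl member's barrier moves by +2.8 kcal/mol and the methoxymethyl member's by +2.7 kcal/mol; taken as the methoxymethyl member's barrier less the isopropyl member's, the gap is -1.4 kcal/mol at B3LYP-D3(BJ)/def2-SVP and -1.5 kcal/mol at B3LYP-D3(BJ)/def2-TZVP, a move of 0.1 kcal/mol.

With 560 pairs of 484 reactions of this class counted, by size, the median move is 2.5 kcal/mol for a barrier and 0.4 kcal/mol for a gap, and eight gaps of ten move by 1.0 kcal/mol or less; of the 403 pairs whose gap is called at B3LYP-D3(BJ)/def2-SVP, the order at B3LYP-D3(BJ)/def2-TZVP is the same in 353, the reverse in 1 and too close to call in 49; this pair is one of those counted.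

If a further pair of this class is in question, the gap at B3LYP-D3(BJ)/def2-SVP stands for the gap at B3LYP-D3(BJ)/def2-TZVP, give or take 1.0 kcal/mol in eight cases of ten; a barrier by itself moves by 2.5 kcal/mol in the median, at least twice as far as a gap (0.4 kcal/mol); what is counted is what the change of level does to a pair's gap, not the error of either level.

For this pair the gap's move is 0.1 kcal/mol: within the 1.0 kcal/mol that covers eight cases of ten; the methoxymethyl member has the lower barrier at B3LYP-D3(BJ)/def2-SVP and at B3LYP-D3(BJ)/def2-TZVP alike: the order holds.

How often such an estimate holds was counted on some computed cases of the class; for further cases it may hold less often.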